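What does "the barrier" of this step mean, when one saddle point can be quoted with several numbers?

Good question, so let us begin with the drawing: `CO[C:1]1=[CH:5][C@@H:9](CC#N)[C:8]1=O>>CO[C:1](/[CH:5]=[CH:9]/CC#N)=[C:8]=O`. The ring of the reactant has four atoms, C1, C5, C9 and C8. C1 carries the methoxy group, C5 carries a hydrogen, C9 carries the cyanomethyl group and C8 is the carbonyl carbon. In the drawn product, C8-C9 breaks, C8-C1 rises to a double bond, C5-C9 rises to a double bond and C1-C5 drops to a single bond.

As drawn, from left to right, this step is an electrocyclic ring opening of a cyclobutenone to a vinylketene.

From these structures the forecaster reasoned that losing the four-membered ring should ease the climb. It expected the carbonyl to assist by taking up electron density from the breaking bond. The methoxy group on C1 should lower the transition state somewhat, and the twist of the groups on C9 should cost energy. For the whole step, the open chain should gain from the lost ring, while the ketene group and the lost conjugation of the methoxy group should cost energy. The forecaster expected these effects to roughly cancel.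

For the energies that come next, barriers are counted from the reactant at its lowest located minimum; unless something else is named they are given in electronic energy, in the gas phase, at ωB97M-V/def2-TZVP//B3LYP-D3(BJ)/def2-SVP. On this convention the calculation gives a barrier of 33.9 kcal/mol in electronic energy above the reactant at its lowest located minimum at ωB97M-V/def2-TZVP//B3LYP-D3(BJ)/def2-SVP in the gas phase. The blind forecast of 27.0 kcal/mol for the barrier in electronic energy above the reactant at its lowest located minimum at ωB97M-V/def2-TZVP//B3LYP-D3(BJ)/def2-SVP in the gas phase was 6.9 kcal/mol too low.

Now start from that bare electronic barrier and go through the kinds of energy. The first correction leaves a barrier of 31.8 kcal/mol in electronic energy with zero-point energy above the reactant at its lowest located minimum at ωB97M-V/def2-TZVP//B3LYP-D3(BJ)/def2-SVP in the gas phase. The enthalpy of activation is the difference in enthalpy between the transition state and the reactant. Next on the ladder comes a barrier of 32.0 kcal/mol in enthalpy above the reactant at its lowest located minimum at ωB97M-V/def2-TZVP//B3LYP-D3(BJ)/def2-SVP in the gas phase. Going on to free energy brings a barrier of 31.2 kcal/mol in free energy (harmonic, 1 atm) above the reactant at its lowest located minimum at ωB97M-V/def2-TZVP//B3LYP-D3(BJ)/def2-SVP in the gas phase. The treatment of the low modes gives a barrier of 31.5 kcal/mol in free energy (low modes after Grimme, 1 atm) above the reactant at its lowest located minimum at ωB97M-V/def2-TZVP//B3LYP-D3(BJ)/def2-SVP in the gas phase. The standard state comes last, with a barrier of 31.2 kcal/mol in free energy (harmonic, 1 M) above the reactant at its lowest located minimum at ωB97M-V/def2-TZVP//B3LYP-D3(BJ)/def2-SVP in the gas phase and a barrier of 31.5 kcal/mol in free energy (low modes after Grimme, 1 M) above the reactant at its lowest located minimum at ωB97M-V/def2-TZVP//B3LYP-D3(BJ)/def2-SVP in the gas phase.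

Next keep the structures as they are and vary the level of theory. With the saddle point and the minima on both sides kept as optimised at B3LYP-D3(BJ)/def2-SVP, the barrier in electronic energy above the reactant at its lowest located minimum in the gas phase comes to 29.7 kcal/mol at B3LYP-D3(BJ)/def2-SVP, 30.1 kcal/mol at B3LYP/6-31G(d), 29.7 kcal/mol at B3LYP-D3(BJ)/6-31G(d), 35.8 kcal/mol at ωB97X-D/def2-SVP and 33.9 kcal/mol at ωB97M-V/def2-TZVP. In electronic energy in the gas phase, the change from B3LYP-D3(BJ)/def2-SVP to B3LYP/6-31G(d)//B3LYP-D3(BJ)/def2-SVP moves the barrier, counted from the reactant at its lowest located minimum, by 0.4 kcal/mol, which counts as about the same. In electronic energy in the gas phase, the change from B3LYP-D3(BJ)/def2-SVP to B3LYP-D3(BJ)/6-31G(d)//B3LYP-D3(BJ)/def2-SVP moves the barrier, counted from the reactant at its lowest located minimum, by 0.0 kcal/mol, which counts as about the same. In electronic energy in the gas phase, the change from B3LYP-D3(BJ)/def2-SVP to ωB97X-D/def2-SVP//B3LYP-D3(BJ)/def2-SVP raises the barrier, counted from the reactant at its lowest located minimum, by 6.1 kcal/mol.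

That leaves the place where the step leads. The path ends with a 12.7 kcal/mol reaction energy in electronic energy between the minima at the two ends of the path at ωB97M-V/def2-TZVP//B3LYP-D3(BJ)/def2-SVP in the gas phase. The geometry's own level has a 10.7 kcal/mol reaction energy in electronic energy between the minima at the two ends of the path at B3LYP-D3(BJ)/def2-SVP in the gas phase. The calculation also offers a 12.6 kcal/mol reaction energy in electronic energy between the separate, relaxed molecules of the two sides at ωB97M-V/def2-TZVP//B3LYP-D3(BJ)/def2-SVP in the gas phase. The blind forecast of 3.0 kcal/mol for the reaction energy in electronic energy between the separate, relaxed molecules of the two sides at ωB97M-V/def2-TZVP//B3LYP-D3(BJ)/def2-SVP in the gas phase was 9.6 kcal/mol too low.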